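The changing bonds can be read off the labelled reaction `C[C:1](=[C:7](O)O)[CH2:6][OH:5]>>C[C:1]([C:7](O)(O)[OH:5])=[CH2:6]`. The reactant is drawn as an alkene bearing two hydroxyl groups on one carbon and a methyl and a hydroxymethyl group on the other; the product carries three hydroxyl groups on one carbon beside a terminal methylene. C7-O5 forms and C6-O5 breaks, the reacting atoms making a ring of four atoms at the transition state.

Reactant end of the path, transition state, product end: in that order, the Wiberg orders (IAO basis, at B3LYP-D3(BJ)/def2-SVP) of the bonds that change: C7-O5 0.02, 0.27, 0.98; C6-O5 0.96, 0.37, 0.02; C7-C1 1.67, 1.23, 0.93; C6-C1 1.01, 1.51, 1.93. C6-O5 is the bond of the hydroxymethyl group to its hydroxyl oxygen, and C7-O5 joins that oxygen to the carbon that already holds two hydroxyl groups; at the transition state C6-O5, which breaks, has gone through 63% of its change in bond order, the most among the bonds that form or break, and C7-O5, which forms, through 26%, the least.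

Atom by atom, the IAO charge, at B3LYP-D3(BJ)/def2-SVP, in e at the reactant end of the path, the transition state, the product end: C7 0.39, 0.54, 0.57; C1 -0.14, -0.11, -0.01; C6 -0.03, -0.11, -0.30; O5 -0.54, -0.80, -0.53. O5 is the hydroxyl oxygen that migrates from the methylene carbon C6 to C7, and in the calculation O5 is more negative at the transition state than at either end of the path: by 0.26 e than at the reactant end, by 0.27 e than at the product end. C7 is the alkene carbon with two hydroxyl groups, next to the methyl-bearing C1; among the labelled atoms C7 has become more positive by 0.15 e on the way to the transition state, more than any other. Taken together, the labelled atoms bear more charge, whatever its sign, at the transition state than at either end of the path. Added up over the changing bonds that end at one atom, the Wiberg orders at the reactant end of the path, at the transition state and at the product end come to: O5 (C7-O5 and C6-O5): 0.98, 0.64, 1.00, lowest at the transition state; C7 (C7-O5 and C7-C1): 1.69, 1.50, 1.91, lowest at the transition state. Where a labelled atom with two or more changing bonds is more negative at the transition state than at either end of the path, the sum of these bonds' orders is lowest at the transition state, by 0.10 or more against both ends, in 95 of every 100 such atoms in the steps computed for this set as this one was, neither lowest nor highest by that much in 5, and highest in 0; O5 belongs to the 95 with the lowest sum at the transition state. For the migration of the hydroxyl group at O5 the calculation gives a barrier of 56.6 kcal/mol in electronic energy above the minimum at the reactant end of the path at ωB97M-V/def2-TZVP//B3LYP-D3(BJ)/def2-SVP in the gas phase.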